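How does this step run, bond by bond: `CCC(=O)[C:9]#[N+:1][N-:5]C.C1C[C:2](=[O:7])C1>>CCC(=O)[C:9]1=[N:1][N:5](C)[C:2]2(CCC2)[O:7]1`?

Begin with the frontier orbitals of the two molecules, and with their names: partner A is `CCC(=O)[C:9]#[N+:1][N-:5]C`, which bears N1, N5 and C9, and partner B is `[O:7]=[C:2]1CCC1`, which bears C2 and O7. In the calculation, partner A has the HOMO of partner A at -6.4 eV at B3LYP-D3(BJ)/def2-SVP and the LUMO of partner A at -1.5 eV at B3LYP-D3(BJ)/def2-SVP. Partner B has the HOMO of partner B at -6.8 eV at B3LYP-D3(BJ)/def2-SVP and the LUMO of partner B at -0.8 eV at B3LYP-D3(BJ)/def2-SVP. Which filled orbital and which empty orbital lie closer across the two partners? Here, the gap from the HOMO of partner B to the LUMO of partner A at B3LYP-D3(BJ)/def2-SVP, 5.2 eV, is smaller than the gap from the HOMO of partner A to the LUMO of partner B at B3LYP-D3(BJ)/def2-SVP, 5.7 eV. Which way charge really moves is a question for the transition state, so keep it open for now.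

Next, name the step.

The step drawn here, read from left to right, is a 1,3-dipolar cycloaddition of a nitrile imine to a carbonyl group.

Now read the drawing with care. In partner A, C9 is triply bonded to N1, which carries the formal positive charge. N5 carries the formal negative charge and a methyl group, and C9 also bears a carbonyl group with an ethyl group on it. Partner B is a ring of four carbon atoms. Its ring carbon C2 is doubly bonded to O7.

Two bonds have to form: C9-O7 and N5-C2. With them, a ring closes through C9, N1, N5, C2 and O7, and C2 ends up in both rings of the product. O7-C2 drops to a single bond. C9-N1 is drawn triple on the left and double on the right.

That leaves several open questions. Does the path pass through an intermediate? How long are the new bonds at the saddle point, and how far has each come? Which partner gives electrons? How high is the climb, and where does the step end?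

On the first of these, the path has a single stage. At the transition state, the reacting atoms form a ring of five atoms. The optimised structure has 2.06 Å for C9-O7 and 2.16 Å for N5-C2 at the transition state. At the other end of the path stand a C9-O7 distance of 1.38 Å at the product end of the path and an N5-C2 distance of 1.47 Å.

To measure progress we need a convention: by bond order is meant the Wiberg bond order in the IAO basis, by charge the IAO charge, at B3LYP-D3(BJ)/def2-SVP. With that settled, the bond order of C9-O7 at the transition state, 0.25, and that of N5-C2, 0.30, are about the same. Put as progress, C9-O7 has made 25% of its change in bond order at the transition state, and N5-C2 has made 30% of its change in bond order. The two forming bonds have made 27% of their change in bond order on average. Among the bonds already present in the two partners, the saddle point has C9-N1 with a bond order of 2.00, O7-C2 with a bond order of 1.58 and N1-N5 with a bond order of 1.44. As for its place on the path, the saddle point is early.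

Now return to the electrons. Partner A has given up 0.10 e of charge at the transition state, and partner B has taken up 0.10 e of charge at the transition state.

That leaves the energies. For these, energies are given in electronic energy at PBE0-D3(BJ)/def2-TZVP//B3LYP-D3(BJ)/def2-SVP in the gas phase and a barrier is counted from the complex of the two partners, unless something else is named. The climb to the saddle point comes out as a 13.4 kcal/mol barrier above the complex of the two partners, in electronic energy at PBE0-D3(BJ)/def2-TZVP//B3LYP-D3(BJ)/def2-SVP in the gas phase. The path ends with a -41.6 kcal/mol reaction energy between the minima at the two ends of the path, in electronic energy at PBE0-D3(BJ)/def2-TZVP//B3LYP-D3(BJ)/def2-SVP in the gas phase.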